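Two new bonds have to be made in `CS[c:3]1o[cH:6][cH:7][cH:2]1.Fc1cccc([CH:5]=[O:1])c1>>CS[C@@:3]12O[C@@H:6]([CH:7]=[CH:2]1)[C@@H:5](c1cccc(F)c1)[O:1]2`: C6-C5 and C3-O1. C6 and C3 are the two ring carbons joined to the ring oxygen, and C3 carries the methylthio group; C5 and O1 are the carbon and the oxygen of the aldehyde group on the fluorinated benzene ring. In the drawn product, C5-O1 drops to a single bond, C2-C3 and C6-C7 drop to single bonds and C7-C2 rises to a double bond. C3 then carries the sulfur and two oxygens. As drawn, from left to right, this step is a hetero-Diels-Alder reaction of a diene with a heterodienophile. The transition state is endo, and at this saddle point the reacting atoms form a ring of six atoms. The saddle point and the minima on both sides were optimised at B3LYP-D3(BJ)/def2-SVP in the gas phase; every further level is a single point on those structures.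

How high is the barrier at the geometry's own level, and what does the reaction energy come to there? How far do these numbers differ from level to level while the structures stay as they are? The setting, unless another is named: electronic energy, B3LYP-D3(BJ)/def2-SVP, the gas phase, with a barrier measured from the separated molecules. The geometry's own level yields a barrier that comes to 19.4 kcal/mol in electronic energy above the separated molecules at B3LYP-D3(BJ)/def2-SVP in the gas phase. The step comes with a reaction energy of 8.0 kcal/mol in electronic energy between the separate, relaxed molecules of the two sides at B3LYP-D3(BJ)/def2-SVP in the gas phase.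

The basis set is the one thing changed in the next single point, which yields a barrier that comes to 18.7 kcal/mol in electronic energy above the separated molecules at B3LYP-D3(BJ)/6-31G(d)//B3LYP-D3(BJ)/def2-SVP in the gas phase. Beside it stands a reaction energy of 6.6 kcal/mol in electronic energy between the separate, relaxed molecules of the two sides at B3LYP-D3(BJ)/6-31G(d)//B3LYP-D3(BJ)/def2-SVP in the gas phase. In electronic energy in the gas phase, the change from B3LYP-D3(BJ)/def2-SVP to B3LYP-D3(BJ)/6-31G(d)//B3LYP-D3(BJ)/def2-SVP moves the barrier, counted from the separated molecules, by 0.7 kcal/mol: the two values count as about the same.

Another functional enters with the next pair of levels, which share it and differ in basis set. The first member of the pair yields a barrier that comes to 20.6 kcal/mol in electronic energy above the separated molecules at M06-2X/6-311+G(d,p)//B3LYP-D3(BJ)/def2-SVP in the gas phase. That same single point has a reaction energy of 3.0 kcal/mol in electronic energy between the separate, relaxed molecules of the two sides at M06-2X/6-311+G(d,p)//B3LYP-D3(BJ)/def2-SVP in the gas phase. In electronic energy in the gas phase, the change from B3LYP-D3(BJ)/def2-SVP to M06-2X/6-311+G(d,p)//B3LYP-D3(BJ)/def2-SVP raises the barrier, counted from the separated molecules, by 1.2 kcal/mol. The second member of the pair returns a barrier that comes to 22.6 kcal/mol in electronic energy above the separated molecules at M06-2X/def2-TZVP//B3LYP-D3(BJ)/def2-SVP in the gas phase. With it comes a reaction energy of 5.1 kcal/mol in electronic energy between the separate, relaxed molecules of the two sides at M06-2X/def2-TZVP//B3LYP-D3(BJ)/def2-SVP in the gas phase. In electronic energy in the gas phase, the change from B3LYP-D3(BJ)/def2-SVP to M06-2X/def2-TZVP//B3LYP-D3(BJ)/def2-SVP raises the barrier, counted from the separated molecules, by 3.2 kcal/mol.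

The last single point uses a third functional with the basis set of that second member and gives a barrier that comes to 20.5 kcal/mol in electronic energy above the separated molecules at ωB97M-V/def2-TZVP//B3LYP-D3(BJ)/def2-SVP in the gas phase. For the two sides of the step it has a reaction energy of 2.5 kcal/mol in electronic energy between the separate, relaxed molecules of the two sides at ωB97M-V/def2-TZVP//B3LYP-D3(BJ)/def2-SVP in the gas phase. In electronic energy in the gas phase, the change from B3LYP-D3(BJ)/def2-SVP to ωB97M-V/def2-TZVP//B3LYP-D3(BJ)/def2-SVP raises the barrier, counted from the separated molecules, by 1.1 kcal/mol.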